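Look at the reaction as drawn: `C[C:2]#[N+:6][O-:1].C/[CH:7]=[N:3]/c1ccccc1>>C[C:2]1=[N:6][O:1][C@H:7](C)[N:3]1c1ccccc1`. You have a methyl group on C2, and C2 is tied by a triple bond to N6, which carries O1. In the other molecule, C7 bears a methyl group and N3 a phenyl ring. Which bonds change? C2-N3 and O1-C7 form, N3-C7 drops to a single bond, and C2-N6 ends up double, which closes a five-membered ring of C2, N6, O1, C7 and N3 in the product.

Now you make one change: the methyl group on C2 gives way to a trifluoromethyl group, `[O-:1][N+:6]#[C:2]C(F)(F)F`, and the other molecule stays as it was. The group that varies sits directly on C2, an atom that gains a bond. What does this do to the barrier? And at the transition state, what happens at C2-N3, the bond at that carbon, and what at O1-C7, at the other end of the new ring?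

For the energies, what follows is electronic energy at ωB97M-V/def2-TZVP on geometries from B3LYP-D3(BJ)/def2-SVP in the gas phase wherever nothing else is named, with each barrier counted from the separated molecules. How high are the two barriers? In the calculation, going from the trifluoromethyl member to the methyl member raises the barrier in electronic energy above the separated molecules at ωB97M-V/def2-TZVP//B3LYP-D3(BJ)/def2-SVP in the gas phase by 2.0 kcal/mol, from 6.8 kcal/mol to 8.8 kcal/mol.

Now to the transition states, one bond at a time. Begin at the carbon that carries the varied group: how long is C2-N3 there? C2-N3 at the transition state of the methyl member, 2.01 Å, is longer than that bond at the transition state of the trifluoromethyl member, 1.95 Å. Then go to the other end of the forming ring. What does O1-C7 look like? O1-C7 at the transition state of the trifluoromethyl member, 2.88 Å, is longer than that bond at the transition state of the methyl member, 2.34 Å.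

How far have the two new bonds come, you ask? For that you need bond orders, and here the bond orders are of Wiberg's kind, in the IAO basis, at B3LYP-D3(BJ)/def2-SVP. On that measure, the mean share of their change in bond order that the two forming bonds have made at the transition state of the methyl member, 26%, is larger than that at the transition state of the trifluoromethyl member, 20%. Where does that place the saddle point on the path? Here, the transition state is early in both members. How evenly do the two new bonds change? The synchronicity at the transition state of the methyl member, 0.81, is larger than that at the transition state of the trifluoromethyl member, 0.44. And which one has come further in the trifluoromethyl member? At the transition state of the trifluoromethyl member, C2-N3 is further along than O1-C7.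

Where does each step end? The reaction energy in electronic energy between the separate, relaxed molecules of the two sides at ωB97M-V/def2-TZVP//B3LYP-D3(BJ)/def2-SVP in the gas phase for the methyl member, -44.3 kcal/mol, is higher than that for the trifluoromethyl member, -47.5 kcal/mol. Take the barriers once more: the barrier in electronic energy above the separated molecules at B3LYP-D3(BJ)/def2-SVP in the gas phase for the methyl member, 5.5 kcal/mol, is higher than that for the trifluoromethyl member, 2.0 kcal/mol.

You now have the change, the two barriers and the two transition states side by side. And the C2-N3 distance at the transition state: does it go along with the barrier in this pair?

In this pair the lower barrier in electronic energy above the separated molecules at ωB97M-V/def2-TZVP//B3LYP-D3(BJ)/def2-SVP in the gas phase goes with the shorter C2-N3 distance at the transition state.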